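`CCC[C-:6]([C:5](C)=[CH2:4])[N+:2](C)=[CH2:7]>>CCC[C:6]1=[C:5](C)[CH2:4][CH2:7][N:2]1C`

`C[C:5](=[CH2:4])[C-:6](c1ccccc1)[N+:2](C)=[CH2:7]>>C[C:5]1=[C:6](c2ccccc2)[N:2](C)[CH2:7][CH2:4]1`

Each of the two reactions drawn here, read from left to right, is a 1,5-electrocyclisation of a C-vinyl azomethine ylide.

The single change between the two structures lies on C6: the propyl member carries a propyl group there, the phenyl member a phenyl group. Each reactant is an azomethine ylide in which C6 bears the formal negative charge and the adjacent N2 the formal positive charge. N2 also bears a methyl group and is double-bonded to the methylene carbon C7. The other neighbour of C6 is C5, which bears a methyl group and is double-bonded to the methylene end C4. In both members C7-C4 forms, and no bond breaks. N2-C7 drops to a single bond, C5-C4 drops to a single bond, and C6-C5 rises to a double bond. The varied group stands on an atom that forms no new bond: C6 is neither end of C7-C4, and it is bonded to N2 and C5, which are bonded in turn to C7 and C4. Each product is a neutral ring of five atoms, N2, C7, C4, C5 and C6, in which N2 and C5 keep their methyl groups and C6 keeps the propyl or the phenyl group of its member.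

The two barriers have the same kind of zero: the reactant at its lowest located minimum; one set of geometries, from the gas phase, serves both media; all barriers here are electronic energies from one level, B3LYP-D3(BJ)/def2-SVP; a gap is called only where it is larger than 1.0 kcal/mol.

In the gas phase the calculation gives 8.8 kcal/mol for the propyl member and 10.6 kcal/mol for the phenyl member: the propyl member has the lower barrier, by 1.8 kcal/mol.

The barriers in a conductor-like polarizable continuum model of acetonitrile are 7.8 kcal/mol for the propyl member and 10.4 kcal/mol for the phenyl member; the propyl member's is the lower by 2.6 kcal/mol.

With the change of medium the propyl member's barrier moves by -1.0 kcal/mol and the phenyl member's by -0.2 kcal/mol; the gap between the two, counted as the phenyl member's barrier less the propyl member's, changes from +1.8 kcal/mol to +2.6 kcal/mol, by 0.8 kcal/mol.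

Over 141 counted pairs, made of 99 reactions of this class, a gap moves by 0.3 kcal/mol in the median where a barrier moves by 0.3 kcal/mol (sizes alone), and by 0.9 kcal/mol or less in eight pairs of ten; 72 of the pairs have a gap that is called in the gas phase: in the conductor-like model of acetonitrile the order is kept in 54 of these, turned round in none and too close to call in 18; this pair is one of those counted.

If a further pair of this class is in question, the estimate of the gap in the conductor-like model of acetonitrile is the gap in the gas phase, to within 0.9 kcal/mol in eight cases of ten; a barrier by itself moves by 0.3 kcal/mol in the median, no further than a gap (0.3 kcal/mol); these numbers are on the change of medium alone, not on how true the continuum model is.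

The gap of this pair moves by 0.8 kcal/mol, which lies within the 0.9 kcal/mol that covers eight cases of ten; the order of the two holds, with the propyl member the lower in the gas phase as in the conductor-like model of acetonitrile.

How often such an estimate holds was counted on some computed cases of the class; for further cases it may hold less often.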